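`CC(C)(O)[c:8]1o[n:5][c:4](C)[cH:1]1`

Which bonds have to be made and broken here? Keep your eye on C8-N5, C8-C1, C4-C1 and C4-N5 as you read the step: `CC(C)(O)[c:8]1o[n:5][c:4](C)[cH:1]1>>CC(C)(O)[C:8]12O[N:5]1[C:4](C)=[CH:1]2`. What changes in this step is this: a carbon-nitrogen bond forms, an aromatic carbon-carbon bond becomes a double bond, an aromatic carbon-carbon bond becomes a single bond, an aromatic carbon-nitrogen bond becomes a single bond, an aromatic carbon-oxygen bond becomes a single bond and an aromatic nitrogen-oxygen bond becomes a single bond; the class of this step holds steps that start from one molecule, taken from two public data sets and computed anew, that share one pattern of such changes with it. Membership goes by the changing bonds and by which of them share an atom, not by what else the molecule bears; the largest member has 10 non-hydrogen atoms.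

What is the reactant? It is one molecule built on an isoxazole, an aromatic five-membered ring in which the oxygen and N5 are neighbours. Go round it once and you meet C8, the ring oxygen, N5, C4 and C1, then C8 again. What sits on those atoms? C8 bears a carbon that carries two methyl groups and a hydroxyl group, C4 bears a methyl group, C1 bears one hydrogen, and N5 bears no substituent.

Which two atoms have to meet? C8 and N5 are both bonded to the ring oxygen and are not bonded to each other in the reactant. C8-N5 is the new bond, and it closes across the ring. Does any bond have to break outright? As drawn, none does. Now take the ring path from C8 through C1 and C4 to N5, the side that does not hold the oxygen. Each of its three bonds changes: C8-C1 drops to a single bond, C4-C1 rises to a double bond, and C4-N5 drops to a single bond.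

What is new in the product? Where you had one ring, you now have two that share the C8-N5 bond: a three-membered ring of C8, the oxygen and N5, and a four-membered ring of C8, N5, C4 and C1. C8 now carries four single bonds and N5 three, while C4 and C1 are the two ends of the one double bond in the molecule.

The geometries come from B3LYP-D3(BJ)/def2-SVP; the barriers, electronic energies in the gas phase, count from the minimum at the reactant end of the path. Between B3LYP/def2-SVP and B3LYP-D3(BJ)/def2-SVP this step's barrier moves by -0.4 kcal/mol: from 94.8 kcal/mol to 94.4 kcal/mol. For that change the class's median is +0.4 kcal/mol over 33 steps computed alike; eight of ten lie between 0.0 kcal/mol and +0.7 kcal/mol; this step lies under the lower end of that span. From B3LYP/def2-SVP to B3LYP-D3(BJ)/def2-SVP the class hardly moves in the median, by +0.4 kcal/mol; a next step of this class computed alike is best given the allowance: 0.4 kcal/mol around its barrier at B3LYP/def2-SVP with the median added, which held for eight of ten or more of the counted steps. If nothing is added, this step's barrier at B3LYP/def2-SVP is 0.4 kcal/mol off the one at B3LYP-D3(BJ)/def2-SVP; the sum with the median, 95.2 kcal/mol, is 0.8 kcal/mol off, outside the allowance; here the barrier at B3LYP/def2-SVP taken as it is lies nearer than the sum. This step is one of the 33 steps counted.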